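The forecaster's first look fell on this drawing: `[NH2+:5]([C@]([O-:4])(C1N2[C@H](CCC=1S(C)(=O)=O)[C@@H](C2=O)NC(COc1ccccc1)=O)OCC(F)(F)F)CCC.c1c[nH:1][c:7](cc1)=[O:2]>>c1(ccccc1)OCC(=O)N[C@H]1[C@H]2CCC(=C([C@]([OH:4])(OCC(F)(F)F)[NH:5]CCC)N2C1=O)S(=O)(C)=O.[OH:2][c:7]1cccc[n:1]1`. The forecaster judged that the charge-separated substrate would be poorly stabilized in the gas phase.

As drawn, the substrate carries a positive charge on N5 and a negative charge on O4, and both atoms sit on one tetrahedral carbon. That carbon also bears the trifluoroethoxy group and a six-membered ring, which is fused to a four-membered lactam and has a methyl sulfone group on its alkene. The pyridone is a six-membered ring with H1 on N1 and the oxygen O2 doubly bonded to C7, the ring atom next to N1. Four bonds to hydrogen are at stake: O4-H1 and H5-O2 form, while N5-H5 and N1-H1 break. In the products the substrate is uncharged, with a hydroxyl group at O4 and a neutral nitrogen at N5, and the pyridine ring bears the former H5 on O2. In kind, the step is a proton relay via 2-pyridone which converts a zwitterionic tetrahedral adduct into the neutral form.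

The forecaster reasoned that O4 would act as a strongly basic alkoxide beside an acidic ammonium centre. It reasoned that the cyclic arrangement of the partners should suit the transfer, and that some shortening of the heavy-atom distances would be nearly all the reorganization needed. The forecaster concluded that the barrier should be an easy one. The forecaster argued that O4 would pull on H1 first as the strongest base present, so N1-H1 should be clearly stretched at the transition state. It reasoned that the motion of H5 would come later, so N5-H5 should be only modestly lengthened there.

OrbMol v2 (a neural network potential) yielded the energies and coordinates. Gas-phase electronic energy is meant, counted from the reactant-side minimum; at the reactant end the molecules lie together as one complex.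

What is the barrier? The calculation arrives at a barrier that comes to 5.1 kcal/mol. The blind guess of 3.0 kcal/mol for the barrier turned out 2.1 kcal/mol too low. For the step as a whole there is a reaction energy that comes to -1.1 kcal/mol from the first minimum to the last, with the products still together as one complex. One conformer and arrangement of the partners was followed, and a lower one may exist.

Now the geometry of the saddle point, bond by bond. The bond orders are Wiberg values, taken from GFN2-xTB. The two new bonds come up for inspection here. H5-O2 at the saddle, 1.43 Å, is longer than O4-H1, 1.14 Å. For comparison, the optimised structures have an O4-H1 distance of 1.00 Å at the end of the path and an H5-O2 distance of 1.00 Å at the end of the path. Their bond orders are those of O4-H1 with a bond order of 0.51 at the transition state and H5-O2 with a bond order of 0.23. Within the pyridone, the computed structure has O2-C7 with a bond order of 1.36.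

What of the two bonds that break? On the substrate side the saddle point has N5-H5 with a bond order of 0.65, and on the pyridone side N1-H1 with a bond order of 0.35. The substrate's bond comes next in distances, with N5-H5 of length 1.05 Å at the start of the path and an N5-H5 distance of 1.12 Å at the transition state. The forecast of 1.12 Å for N5-H5 was right to the printed digit. The pyridone's bond has N1-H1 at 1.05 Å at the reactant end of the path and an N1-H1 distance of 1.36 Å at the transition state. The forecast of 1.22 Å for N1-H1 was 0.14 Å too short. The potential was fitted to ωB97M-V with def2-TZVPD. To match DFT on like steps, the energy of the saddle point was lowered by three tenths of a kcal/mol. Zero-point energy is left out of the electronic energies, while a hydrogen moves in this step. Not drawn is a hydrogen bond at all three points, from a hydrogen on nitrogen of the substrate to a sulfonyl oxygen of the substrate.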